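At the transition state, how much of its bond to hydrogen has the reacting hydroxyl oxygen kept, and how much bond to the acetyl carbon does it have? I write the step out: `O=C(N[C@H]1[C@H]([OH:5])[C@@H](O)[C@H](O)[C@H](O1)CO)/C=C/c1ccc(cc1)C(C)(C)C.CN(C)c1cc[n+:7](cc1)[C:9](C)=O.O=C([O-:4])C(C)C>>[O:5]([C@@H]1[C@H]([C@@H]([C@H](O[C@H]1NC(=O)/C=C/c1ccc(cc1)C(C)(C)C)CO)O)O)[C:9](=O)C.C(C)(C)C([OH:4])=O.c1c(cc[n:7]c1)N(C)C`.

The change drawn is an acyl transfer from an acyl pyridinium ion to an alcohol, with a carboxylate taking the proton.

I read the substrate. It has a six-membered ring with one ring oxygen. O5 is the hydroxyl oxygen on the ring carbon next to the one bearing the amide nitrogen. Three other hydroxyl groups stand on the substrate, and in the product only O5 carries the acetyl group.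

Now the pyridinium. C9 is the acetyl carbonyl carbon, with a methyl group and the carbonyl oxygen on it. C9 is bonded to N7, the ring nitrogen, which bears the formal plus charge. A dimethylamino group stands on the ring carbon opposite N7. Then the isobutyrate. O4 is its oxygen with the formal minus charge.

I list the bonds. O5-C9 forms. O5-H5 breaks. H5-O4 forms. C9-N7 breaks. So H5 changes partner from O5 to O4, and C9 changes partner from N7 to O5.

The questions are plain. How close is O5 to C9 in the transition state? How long is C9-N7 there, set beside its length in the reactant? Where does H5 stand between O5 and O4?

I take the lengths. The transition state shows 2.14 Å for O5-C9 and 1.27 Å for H5-O4 and 1.50 Å for C9-N7 and 1.14 Å for O5-H5. I want references for these. In the reactant I find C9-N7 measuring 1.47 Å in the path's first minimum and O5-H5 at 1.00 Å at the path's reactant end. In the products I find an O5-C9 length of 1.35 Å at the path's end and H5-O4 at 0.98 Å at the path's product end.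

Lengths give one view. I need a second measure for my opening question: the Wiberg bond orders were taken from GFN2-xTB. For O5, the computation shows O5-H5 with a bond order of 0.48 at the transition state and O5-C9 with a bond order of 0.19. The remaining partners are O4 and N7, with H5-O4 with a bond order of 0.35 and C9-N7 with a bond order of 0.88.

Now the energy. Values are gas-phase electronic energy, counted from the starting minimum; in that minimum the molecules lie together as a single complex. The source of geometries and energies is a neural network potential, OrbMol v2. The potential approximates ωB97M-V with def2-TZVPD. Each electronic energy holds a correction from a small network taught on related steps at the potential's target DFT level. How large is the barrier? In the calculation, the step has a 3.8 kcal/mol barrier. Where does the step finish? The calculation shows an energy change of -22.2 kcal/mol between the two end minima, where the products stay together as one complex. The start is one located arrangement of the partners, in one conformer, which need not be the lowest. Zero-point energy is left out of the electronic energies, and a hydrogen moves in this step. A hydrogen bond that is not drawn joins a hydroxyl hydrogen that stays on its atom to a carbonyl oxygen (one bond from C9) at the transition state and at the end. At the end of this path the pyridine has left the carbon; a shallow tetrahedral adduct on the way is not ruled out at the reference level.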